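`Clc1ccc([N:3]=[N+:6]=[N-:7])cc1.C[C:5]#[C:1]c1ccoc1`

Across seven members that differ only in the group on N3, how high is the barrier, and what else changes from member to member beside it?

The answer starts from one member, drawn with its labels: `Clc1ccc([N:3]=[N+:6]=[N-:7])cc1.C[C:5]#[C:1]c1ccoc1>>C[c:5]1[n:7][n:6][n:3](-c2ccc(Cl)cc2)[c:1]1-c1ccoc1`. N3, N6 and N7 form the azide chain, with a positive formal charge on N6 and a negative one on N7. C1 and C5 are the two carbons of the triple bond in `C[C:5]#[C:1]c1ccoc1`, the partner that all seven members share; C1 bears the furan ring and C5 a methyl group. Two bonds form, N3-C1 and N7-C5, and no bond is drawn as breaking. The product holds a ring of five atoms: N3, N6, N7, C5 and C1, in that order around it.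

The varied group sits directly on N3, one of the two nitrogens that gain a bond to carbon. The members fall into groups as drawn. In `CC(C)(C)[N:3]=[N+:6]=[N-:7]`, the tert-butyl member, N3 is bound to a carbon that carries three methyl groups. In the other six, N3 is bound to a benzene ring that carries one substituent. In the 4-chlorophenyl, 4-cyanophenyl and 4-nitrophenyl members, that substituent stands on the ring carbon opposite the one bound to N3, as in `[N-]=[N+]=Nc1ccc([N+](=O)[O-])cc1`. In the 3-cyanophenyl, 3-fluorophenyl and 3-nitrophenyl members, a single ring carbon lies between the two, as in `[N-]=[N+]=Nc1cccc([N+](=O)[O-])c1`. The cyano and nitro groups appear in both places, chlorine in the one and fluorine in the other.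

How high, then, is each barrier? Energies are given in electronic energy at ωB97M-V/def2-TZVP//B3LYP-D3(BJ)/def2-SVP in the gas phase and a barrier is counted from the separated molecules, unless something else is named. Two phenyl members with their substituents in different places stand side by side: the barrier in electronic energy above the separated molecules at ωB97M-V/def2-TZVP//B3LYP-D3(BJ)/def2-SVP in the gas phase for the 4-chlorophenyl member, 19.8 kcal/mol, and that for the 3-cyanophenyl member, 18.9 kcal/mol, are about the same. The tert-butyl group now enters beside a phenyl member: the barrier in electronic energy above the separated molecules at ωB97M-V/def2-TZVP//B3LYP-D3(BJ)/def2-SVP in the gas phase for the 3-fluorophenyl member, 19.8 kcal/mol, is lower than that for the tert-butyl member, 21.9 kcal/mol. Next come two members with different substituents in the same place: the barrier in electronic energy above the separated molecules at ωB97M-V/def2-TZVP//B3LYP-D3(BJ)/def2-SVP in the gas phase for the 4-nitrophenyl member, 19.3 kcal/mol, and that for the 4-cyanophenyl member, 19.3 kcal/mol, are about the same. That leaves an 18.4 kcal/mol barrier in electronic energy above the separated molecules at ωB97M-V/def2-TZVP//B3LYP-D3(BJ)/def2-SVP in the gas phase for the 3-nitrophenyl member. Across all seven, the calculation finds a range of 3.5 kcal/mol between the lowest and the highest value of the barrier in electronic energy above the separated molecules at ωB97M-V/def2-TZVP//B3LYP-D3(BJ)/def2-SVP in the gas phase in the series.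

Does the reaction energy change from member to member as well? Each member has its own value, beginning with a reaction energy for the 4-chlorophenyl member of -70.2 kcal/mol in electronic energy between the separate, relaxed molecules of the two sides at ωB97M-V/def2-TZVP//B3LYP-D3(BJ)/def2-SVP in the gas phase. Beside it stands a reaction energy for the 3-cyanophenyl member of -70.0 kcal/mol in electronic energy between the separate, relaxed molecules of the two sides at ωB97M-V/def2-TZVP//B3LYP-D3(BJ)/def2-SVP in the gas phase. Then comes a reaction energy for the 3-fluorophenyl member of -69.7 kcal/mol in electronic energy between the separate, relaxed molecules of the two sides at ωB97M-V/def2-TZVP//B3LYP-D3(BJ)/def2-SVP in the gas phase. The tert-butyl group on N3 brings a reaction energy for the tert-butyl member of -69.6 kcal/mol in electronic energy between the separate, relaxed molecules of the two sides at ωB97M-V/def2-TZVP//B3LYP-D3(BJ)/def2-SVP in the gas phase. The nitro group opposite N3 comes with a reaction energy for the 4-nitrophenyl member of -69.2 kcal/mol in electronic energy between the separate, relaxed molecules of the two sides at ωB97M-V/def2-TZVP//B3LYP-D3(BJ)/def2-SVP in the gas phase. The cyano group in that place comes with a reaction energy for the 4-cyanophenyl member of -69.3 kcal/mol in electronic energy between the separate, relaxed molecules of the two sides at ωB97M-V/def2-TZVP//B3LYP-D3(BJ)/def2-SVP in the gas phase. The remaining member has a reaction energy for the 3-nitrophenyl member of -70.4 kcal/mol in electronic energy between the separate, relaxed molecules of the two sides at ωB97M-V/def2-TZVP//B3LYP-D3(BJ)/def2-SVP in the gas phase.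

What does the saddle point look like? The bond orders are of Wiberg's kind, in the IAO basis, at B3LYP-D3(BJ)/def2-SVP. Along the path, the transition state is early in all seven members. The two new bonds can now be read member by member. Three phenyl members show lengths of 2.32 Å for N3-C1 and 2.08 Å for N7-C5 at the transition state of the 4-chlorophenyl member, lengths of 2.33 Å for N3-C1 and 2.07 Å for N7-C5 at the transition state of the 3-cyanophenyl member and lengths of 2.32 Å for N3-C1 and 2.07 Å for N7-C5 at the transition state of the 3-fluorophenyl member. The calculation has lengths of 2.32 Å for N3-C1 and 2.05 Å for N7-C5 at the transition state of the tert-butyl member. The optimised structures of the remaining three have lengths of 2.35 Å for N3-C1 and 2.06 Å for N7-C5 at the transition state of the 4-nitrophenyl member, lengths of 2.34 Å for N3-C1 and 2.07 Å for N7-C5 at the transition state of the 4-cyanophenyl member and lengths of 2.34 Å for N3-C1 and 2.08 Å for N7-C5 at the transition state of the 3-nitrophenyl member.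

How far has each new bond come in its bond order? Two members can stand for this question. N3-C1 has made 19% of its change in bond order at the transition state of the tert-butyl member, and N7-C5 has made 26% of its change in bond order. For comparison, N3-C1 has made 17% of its change in bond order at the transition state of the 4-nitrophenyl member, and N7-C5 has made 27% of its change in bond order.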